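Begin with the groups on the reacting atoms, as drawn: `C[CH:8](OC(O)[C:1](O)=[O:2])[OH:3]>>C[C:8](OC(O)[CH:1](O)[OH:2])=[O:3]`. This step is classed by the bonds that change in it: a carbon-hydrogen bond forms, a hydrogen-oxygen bond forms, a carbon-hydrogen bond breaks, a hydrogen-oxygen bond breaks, a carbon-oxygen single bond becomes a double bond and a carbon-oxygen double bond becomes a single bond; the other members are steps that start from one molecule, taken from two public data sets and computed anew, that share this pattern. In the steps of one class the same bonds change and the same ones share an atom; the members have at most 10 non-hydrogen atoms. The reactant is an open chain with a carboxylic acid group at one end and a methyl group at the other. C8 bears four groups: that methyl group, the hydroxyl group O3-H3, the hydrogen H8 and the chain oxygen that links it to the neighbouring carbon. That neighbouring carbon bears a hydroxyl group and a hydrogen of its own, and it is joined to C1, the acid carbon. C1 carries the carbonyl oxygen O2 and the acid hydroxyl group. Two bonds break: C8-H8 and O3-H3. Two bonds form: C1-H8 and O2-H3. C8-O3 rises to a double bond, and C1-O2 drops to a single bond. At the saddle point, C1, O2, H3, O3, C8 and H8 form a ring of six atoms. The product `C[C:8](=[O:3])OC(O)[CH:1](O)[OH:2]` is new in two places: C8 and O3 now make up the carbonyl of an ester group, and C1 now bears the former H8 and two hydroxyl groups, one of them O2-H3. The two barriers are taken from the minimum at the reactant end of the path; one level serves throughout, B3LYP-D3(BJ)/def2-SVP in the gas phase, for geometries and harmonic frequencies too; in this class one molecule passes through the saddle point. The zero-point energy is the vibrational energy left at absolute zero; the saddle point's share less the starting point's is added to the electronic barrier. With zero-point energy the barrier of this step reads 38.1 kcal/mol, in electronic energy 43.4 kcal/mol: they differ by the correction, -5.3 kcal/mol. 76 steps of the class are counted: their median correction is -4.2 kcal/mol, and four of five run from -5.1 kcal/mol to -3.3 kcal/mol; this step's correction lies under that range. For a further step of the class: its electronic barrier less 4.2 kcal/mol, margin 0.9 kcal/mol: enough in at least four of five counted steps. Here: 43.4 kcal/mol less 4.2 kcal/mol leaves 39.2 kcal/mol, against 38.1 kcal/mol computed: 1.1 kcal/mol apart, outside the margin.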